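Which bonds have to be made and broken, atom by atom, in `[CH:8]#[N+:4][CH2-:2].CC(=O)[C:9](C)=[CH2:1]>>CC(=O)[C@:9]1(C)[CH:8]=[N:4][CH2:2][CH2:1]1`?

As drawn, from left to right, this step is a 1,3-dipolar cycloaddition of a nitrile ylide to an alkene. Two bonds have to be made, C8-C9 and C2-C1. No pair of bonded atoms comes apart. On the left stands the ylide: C8 carries one hydrogen and is triple-bonded to N4, which has a formal positive charge, and N4 is joined to C2, a methylene end with a formal negative charge. In the alkene, C1 is a terminal methylene carbon, and C9 bears a methyl group and an acetyl group. C9-C1 drops to a single bond, and the carbon-nitrogen triple bond of the ylide becomes a double bond. The product `CC(=O)[C@:9]1(C)[CH:8]=[N:4][CH2:2][CH2:1]1` is a cyclic imine with no formal charges, a five-membered ring of four carbons and one nitrogen. C9, bonded to C8, C1, the methyl group and the acetyl group, is a stereocentre, drawn in a single configuration.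

Both levels are run on one set of geometries, from B3LYP-D3(BJ)/def2-SVP; a reaction energy is the difference between the separate, relaxed molecules of the two sides; the comparison is of electronic energies in the gas phase. From M06-2X/def2-TZVP to ωB97M-V/def2-TZVP this step's reaction energy goes from -69.4 kcal/mol to -72.9 kcal/mol: a shift of -3.5 kcal/mol. Within the class, over 262 counted steps, the median shift is -3.8 kcal/mol, with eight of ten between -4.3 kcal/mol and -3.4 kcal/mol; this step, one of those counted, lies inside that span. For a further step in this class, its reaction energy at M06-2X/def2-TZVP less 3.8 kcal/mol stands for the one at ωB97M-V/def2-TZVP, give or take 0.5 kcal/mol, as far as that span reaches from the median; that margin is on the change of level alone. For this step the rule yields -69.4 kcal/mol less 3.8 kcal/mol, that is -73.2 kcal/mol; at ωB97M-V/def2-TZVP the calculation gives -72.9 kcal/mol, 0.3 kcal/mol away, inside the margin.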